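Let me look at what is drawn. I take the nitrone, `C/[N+:9]([O-:4])=[CH:8]/c1ccccc1F`. N9 carries a methyl group and O4, and it is doubly bonded to C8. Formal charges: plus on N9, minus on O4. C8 carries one hydrogen and a phenyl ring with fluorine beside the point of attachment. Now the alkyne, `FC(F)C[C:2]#[CH:1]`. C1 is the bare end of the triple bond, with its hydrogen. C2 carries a methylene, which is joined to a carbon with two fluorines. So C8 and O4 are the two ends that must bond, and C1 and C2 are the two carbons on offer.

I see two ways to pair them. One pairing is `C/[N+:9]([O-:4])=[CH:8]/c1ccccc1F.FC(F)C[C:2]#[CH:1]>>C[N:9]1[O:4][CH:1]=[C:2](CC(F)F)[C@H:8]1c1ccccc1F`. Here C8-C2 forms and O4-C1 forms. Its name is the substituted carbon at carbon path. The other pairing is `C/[N+:9]([O-:4])=[CH:8]/c1ccccc1F.FC(F)C[C:2]#[CH:1]>>C[N:9]1[O:4][C:2](CC(F)F)=[CH:1][C@@H:8]1c1ccccc1F`. Here C8-C1 forms and O4-C2 forms. Its name is the substituted carbon at oxygen path. Either way a ring of five atoms closes, C8-N9 drops to a single bond, and C1-C2 drops to a double bond. I commit to that fork.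

What would one expect from these structures alone? The forecaster reasoned that the dominant orbital interaction would run from the filled orbital of the nitrone to the empty orbital of the alkyne. It reasoned that the larger lobes would sit on C8 and on C1, but it was mistaken about C8, as the filled orbital of a nitrone has its larger lobe on the oxygen. On its mistaken premise, the lobes should bring C8 to C1 and O4 to C2. The forecaster argued that the substituted alkyne carbon would do best against the small oxygen. It argued that the rival pairing would force that carbon against C8 with its fluorinated ring. The forecaster judged that the fluorines would pull a little toward the other pairing. It judged that they were too remote to overturn the rest. The forecaster expected that the substituted carbon at oxygen path would have the lower barrier. It guessed a size for the gap between the two.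

Now to the energies. What follows is electronic energy at ωB97M-V/def2-TZVP on geometries from B3LYP-D3(BJ)/def2-SVP in the gas phase, with each barrier counted from the separated molecules, wherever nothing else is named. On the order of the two barriers, the blind forecast that the substituted carbon at oxygen path would have the lower barrier holds: the barrier in electronic energy above the separated molecules at ωB97M-V/def2-TZVP//B3LYP-D3(BJ)/def2-SVP in the gas phase on the substituted carbon at carbon path, 14.7 kcal/mol, is higher than that on the substituted carbon at oxygen path, 12.9 kcal/mol. As to the size of the separation, the blind forecast of 2.5 kcal/mol for the gap by which the substituted carbon at oxygen path would lie below the other, both barriers taken in electronic energy above the separated molecules at ωB97M-V/def2-TZVP//B3LYP-D3(BJ)/def2-SVP in the gas phase, came out 0.7 kcal/mol too large, which counts as a hit.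

I want the gap itself in plain form. The barrier in electronic energy above the separated molecules at ωB97M-V/def2-TZVP//B3LYP-D3(BJ)/def2-SVP in the gas phase of the substituted carbon at carbon path lies 1.8 kcal/mol above that of the substituted carbon at oxygen path. The substituted carbon at oxygen path is favoured over the substituted carbon at carbon path, of the paths computed.

What about the products? The reaction energy in electronic energy between the separate, relaxed molecules of the two sides at ωB97M-V/def2-TZVP//B3LYP-D3(BJ)/def2-SVP in the gas phase on the substituted carbon at oxygen path, -49.7 kcal/mol, is lower than that on the substituted carbon at carbon path, -47.4 kcal/mol.

I go to the saddle points next. In each, the reacting atoms form a ring of five atoms. The optimised structure for the carbon pairing has lengths of 2.20 Å for C8-C2 and 2.02 Å for O4-C1 at the transition state of the substituted carbon at carbon path. Its rival has lengths of 2.14 Å for C8-C1 and 2.12 Å for O4-C2 at the transition state of the substituted carbon at oxygen path.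

How far have the bonds come there? Bond orders are Wiberg bond orders in the IAO basis, at B3LYP-D3(BJ)/def2-SVP. I compare the two paths on that scale: the mean share of their change in bond order that the two forming bonds have made at the transition state of the substituted carbon at oxygen path, 33%, and that at the transition state of the substituted carbon at carbon path, 34%, are about the same. The transition state is early in both paths.

Now the balance between the two new bonds. O4-C1 and C8-C2 are about equally far along at the transition state of the substituted carbon at carbon path. I can put a number on the balance for both paths: the synchronicity at the transition state of the substituted carbon at carbon path, 0.99, is larger than that at the transition state of the substituted carbon at oxygen path, 0.90.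

One more look at the two barriers: the barrier in electronic energy above the separated molecules at B3LYP-D3(BJ)/def2-SVP in the gas phase on the substituted carbon at oxygen path, 8.5 kcal/mol, and that on the substituted carbon at carbon path, 9.2 kcal/mol, are about the same.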